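Question: what does "the barrier" mean for the ring-forming addition of `C=CC(=C)Cl` to `C=CC(=O)C=C`, and which values can be quoted for it?

Start from the structures as drawn. In `Cl[C:4]([CH:1]=[CH2:3])=[CH2:9]` the reacting chain runs from C9 through C4 and C1 to C3, and C4 bears the chlorine. In `C=CC(=O)[CH:6]=[CH2:5]` the reacting carbons are C5 and C6; C6 is joined to the carbonyl carbon, whose other side carries a second vinyl group that takes no part. Two bonds form, C3-C5 and C9-C6. C3-C1, C4-C9 and C5-C6 each drop to a single bond, and C1-C4 rises to a double bond. At the transition state the reacting atoms form a ring of six atoms, endo, with the ketone's carbonyl group s-cis to the reacting C5-C6 double bond, and the product is `C=CC(=O)[C@@H:6]1[CH2:9][C:4](Cl)=[CH:1][CH2:3][CH2:5]1`.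

The forecaster reasoned that the ketone group next to C6 pulls electron density out of the reacting alkene and should ease the addition. It thought that the chlorine slightly deactivates the chain yet polarises it, so that the two substituents would roughly cancel. The forecaster judged that this orientation would carry a small penalty against the opposite one. For the reaction energy it reasoned that the exchange of two pi bonds for two sigma bonds should govern, and that the lost conjugation of the enone would trim the release somewhat.

Now the convention: what follows is electronic energy at ωB97M-V/def2-TZVP on geometries from B3LYP-D3(BJ)/def2-SVP in the gas phase wherever nothing else is named, with each barrier counted from the separated molecules. The saddle point then stands for a barrier of 15.0 kcal/mol in electronic energy above the separated molecules at ωB97M-V/def2-TZVP//B3LYP-D3(BJ)/def2-SVP in the gas phase. The blind forecast of 17.0 kcal/mol for the barrier in electronic energy above the separated molecules at ωB97M-V/def2-TZVP//B3LYP-D3(BJ)/def2-SVP in the gas phase came out 2.0 kcal/mol too high, which counts as a hit. On the energy of the whole step, the blind forecast of -41.0 kcal/mol for the reaction energy in electronic energy between the separate, relaxed molecules of the two sides at ωB97M-V/def2-TZVP//B3LYP-D3(BJ)/def2-SVP in the gas phase came out 7.3 kcal/mol too high.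

Next, the kind of energy. Zero-point energy is the vibrational energy that a molecule keeps even in its lowest vibrational state. With it included the calculation gives a barrier of 16.8 kcal/mol in electronic energy with zero-point energy above the separated molecules at ωB97M-V/def2-TZVP//B3LYP-D3(BJ)/def2-SVP in the gas phase. The enthalpy version is a barrier of 15.9 kcal/mol in enthalpy above the separated molecules at ωB97M-V/def2-TZVP//B3LYP-D3(BJ)/def2-SVP in the gas phase. The step to free energy comes next: going from electronic energy to free energy (harmonic, 1 atm) at B3LYP-D3(BJ)/def2-SVP in the gas phase raises the barrier, counted from the separated molecules, by 14.9 kcal/mol. That leaves a barrier of 29.9 kcal/mol in free energy (harmonic, 1 atm) above the separated molecules at ωB97M-V/def2-TZVP//B3LYP-D3(BJ)/def2-SVP in the gas phase. Treating the low modes differently yields a barrier of 30.4 kcal/mol in free energy (low modes after Grimme, 1 atm) above the separated molecules at ωB97M-V/def2-TZVP//B3LYP-D3(BJ)/def2-SVP in the gas phase. Changing the standard state yields a barrier of 28.0 kcal/mol in free energy (harmonic, 1 M) above the separated molecules at ωB97M-V/def2-TZVP//B3LYP-D3(BJ)/def2-SVP in the gas phase, and with both changes one finds a barrier of 28.5 kcal/mol in free energy (low modes after Grimme, 1 M) above the separated molecules at ωB97M-V/def2-TZVP//B3LYP-D3(BJ)/def2-SVP in the gas phase.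

Finally, the level of theory on the same geometries: the barrier in electronic energy above the separated molecules in the gas phase, always with the saddle point and the minima on both sides as optimised at B3LYP-D3(BJ)/def2-SVP, comes to 8.1 kcal/mol at B3LYP-D3(BJ)/def2-SVP, 11.9 kcal/mol at B3LYP-D3(BJ)/def2-TZVP, 10.6 kcal/mol at M06-2X/6-31G(d), 8.9 kcal/mol at PBE0-D3(BJ)/def2-TZVP and 15.0 kcal/mol at ωB97M-V/def2-TZVP. Against the geometry's own level, going from B3LYP-D3(BJ)/def2-SVP to B3LYP-D3(BJ)/def2-TZVP//B3LYP-D3(BJ)/def2-SVP, in electronic energy in the gas phase, raises the barrier, counted from the separated molecules, by 3.8 kcal/mol. Likewise, going from B3LYP-D3(BJ)/def2-SVP to M06-2X/6-31G(d)//B3LYP-D3(BJ)/def2-SVP, in electronic energy in the gas phase, raises the barrier, counted from the separated molecules, by 2.5 kcal/mol. As the remaining entry, going from B3LYP-D3(BJ)/def2-SVP to PBE0-D3(BJ)/def2-TZVP//B3LYP-D3(BJ)/def2-SVP, in electronic energy in the gas phase, moves the barrier, counted from the separated molecules, by 0.8 kcal/mol, which counts as about the same.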